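For the step `C[C:7](C)([OH:5])[C@:2](C)(O)[O:4]O>>C[C:7](C)([O:4]O)[C:2](C)(O)[OH:5]`, which bonds are made and broken, and what margin belongs to its barrier? Sorted by what happens to the bonds, this step stands with steps that start from one molecule, from two public data sets, recomputed at one level, in which likewise two carbon-oxygen bonds form and two carbon-oxygen bonds break. For the class it counts which bonds change and which of them share an atom, nothing else in the molecule; no member has more than 9 non-hydrogen atoms.

The bonds C2-O5 and C7-O4 have to form, and the bonds C2-O4 and C7-O5 have to break. The reactant is one neutral open-chain molecule in which C2 is joined to C7. C7 carries two methyl groups and the hydroxyl oxygen O5. C2 is a stereocentre as drawn: it carries one methyl group, a hydroxyl group without a label, and the hydroperoxy group, attached through O4, whose outer oxygen bears the hydrogen. At the saddle point the reacting atoms C2, O4, C7 and O5 make up a ring of four atoms. In the product, C2 bears two hydroxyl groups, O5 among them, through the new C2-O5 bond, and C7 bears the hydroperoxy group through the new C7-O4 bond. With two like groups on it, C2 is no stereocentre in the product.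

One level throughout, B3LYP-D3(BJ)/def2-SVP, gas phase, geometries and harmonic frequencies included; in this class one molecule passes through the saddle point; each barrier is taken from the minimum at the reactant end of the path. The energy that vibrations keep at absolute zero, the zero-point energy, differs between starting point and saddle point: that difference is added to the electronic barrier. The electronic barrier of this step, 66.0 kcal/mol, becomes 62.6 kcal/mol with zero-point energy: the correction amounts to -3.4 kcal/mol. 127 steps counted for the class: a median correction of -3.4 kcal/mol, four in five between -4.2 kcal/mol and -2.8 kcal/mol; this step's correction lies inside that range. With 3.4 kcal/mol taken off, the electronic barrier met the barrier with zero-point energy within 0.8 kcal/mol in at least four of five counted steps; the same serves for a further step of the class. Checked on this step itself: 62.6 kcal/mol from the rule, 62.6 kcal/mol from the calculation, a distance of 0.0 kcal/mol, inside the margin.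

How often such an estimate holds was counted on some computed cases of the class; for further cases it may hold less often.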